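Which bonds change in the step `C(CCC(=O)Oc1cc([c:1]([O-:4])cc1C(C)(C)C)C(C)(C)C)N.c1c(ccc(F)c1)[CH2:3][Br:7]>>CC(C)(C)c1cc(c(C(C)(C)C)c[c:1]1[O:4][CH2:3]c1ccc(cc1)F)OC(CCCN)=O.[Br-:7]`, what does its transition state look like, and how high is its barrier?

O4-C3 has to form and C3-Br7 has to break. The drawing shows an SN2 attack on an alkyl halide by an aryloxide.

On the left, O4 is the oxygen on ring carbon C1, and it bears the formal negative charge. One ring neighbour of C1 carries a tert-butyl group and the other carries a hydrogen. The ring carbon opposite C1 holds the oxygen of the ester group, whose chain ends in an amino group, and the second tert-butyl group stands next to that carbon. C3 is a methylene carbon bonded to Br7 and to a ring with fluorine in the para position. In the product, O4 joins C1 to C3, and Br7 is a bromide ion.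

Four questions are open. How long are the two reacting bonds at the transition state? How far has each changed there? What is the bond order of C1-O4, the link between the attacking oxygen and its ring? Which partner gives electrons?

The transition state has lengths of 2.12 Å for O4-C3 and 2.47 Å for C3-Br7 at the transition state. Beside these stand the two outer pictures, with C3-Br7 measuring 1.98 Å at the reactant end of the path and O4-C3 at 1.45 Å at the end of the path.

For a measure of each bond, GFN2-xTB provided the Wiberg bond orders and the charges. The saddle point shows an O4-C3 bond order of 0.28 at the transition state beside a C3-Br7 bond order of 0.48. The link from the oxygen to the ring appears there with a C1-O4 bond order of 1.31.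

As for the electrons, the aryloxide has given up charge at the saddle point, and the fluorobenzyl bromide has taken up charge at the transition state.

How high is the step? For the energy, counting starts at the complex of both partners, in gas-phase free energy (1 atm, 298 K, low modes after Grimme), if nothing else is said. A neural network potential named OrbMol v2 yielded both geometries and energies. The calculation puts this displacement at a 14.8 kcal/mol barrier. The path started from a single starting conformer. The potential stands in for ωB97M-V in def2-TZVPD.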